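How do these two molecules join, and does one way round have the lower barrier?

Start with the groups on the reacting atoms, as they are drawn. The first partner is the ring `N#C[C:1]1=[CH:9]C[CH:2]=[CH:8]1`, with five ring atoms. C1 carries the cyano group and is double-bonded to C9. C8 is double-bonded to C2, and a methylene group links C9 and C2. So the diene runs C9, C1, C8, C2, and its two ends differ: C9 sits right next to the carbon with the cyano group, whereas C2 has C8 beside it, which bears only hydrogen.

The second partner is the alkyne `C[C:5]#[C:3]C#N`. Its two carbons differ as well: C3 carries a cyano group and C5 carries a methyl group.

Each alkyne carbon must bond to one end of the diene, and there are two ways to do this. On the meta path, C9-C3 forms and C2-C5 forms, giving `C[C:5]1=[C:3](C#N)[C@H:9]2C[C@@H:2]1[CH:8]=[C:1]2C#N`. On the para path, C9-C5 forms and C2-C3 forms, giving `C[C:5]1=[C:3](C#N)[C@H:2]2[CH:8]=[C:1](C#N)[C@@H:9]1C2`. Inside the diene the drawings show one change for both paths: C1-C8 rises to a double bond, C9-C1 drops to a single bond, and C8-C2 drops to a single bond. C3-C5 goes from a triple to a double bond. On both paths the reacting atoms form a ring of six atoms at the transition state.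

What should one expect from the structures alone? The forecaster reasoned that the difference would lie mostly in where the two cyano groups end up. It reasoned that the meta path would put them one atom apart in the forming ring and that their dipoles would repel. It reasoned that the para path would set them farther apart and leave only the methyl group near the cyano group on C1. The forecaster also thought that the methyl group would raise the orbital coefficient on C5 and, mistakenly, that C9 should be the more electron-rich end, though the cyano group on C1 makes it the electron-poor one. Those arguments should pair C9 with C5. The forecaster expected that the para path would have the lower barrier.

Energies are given in electronic energy at ωB97M-V/def2-TZVP//B3LYP-D3(BJ)/def2-SVP in the gas phase and a barrier is counted from the separated molecules, unless something else is named. On the barriers themselves, the blind forecast that the para path would have the lower barrier does not hold: the barrier in electronic energy above the separated molecules at ωB97M-V/def2-TZVP//B3LYP-D3(BJ)/def2-SVP in the gas phase on the meta path, 20.0 kcal/mol, and that on the para path, 19.3 kcal/mol, are about the same.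

Now follow each path to its transition state and ask how far each new bond has come. The bond orders are of Wiberg's kind, in the IAO basis, at B3LYP-D3(BJ)/def2-SVP. Begin with the meta path. C9-C3 stands at 29% of its change in bond order at the meta transition state, and C2-C5 stands at 35% of its change in bond order.

Turn to the para path, where the atoms pair the other way. C9-C5 stands at 41% of its change in bond order at the para transition state, and C2-C3 stands at 23% of its change in bond order. Put as a plain statement about these two bonds, at the para transition state, C2-C3 is less advanced than C9-C5.

Now set the two barriers side by side again. The barrier in electronic energy above the separated molecules at ωB97M-V/def2-TZVP//B3LYP-D3(BJ)/def2-SVP in the gas phase of the para path and that of the meta path lie 0.7 kcal/mol apart, which counts as about the same. The para path and the meta path lie too close to name a winner.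

What differs between the two transition states? Overall progress is one question: the mean share of their change in bond order that the two forming bonds have made at the meta transition state, 32%, and that at the para transition state, 32%, are about the same. The balance between the two forming bonds is another: the synchronicity at the para transition state, 0.71, is smaller than that at the meta transition state, 0.91. As for the place along the path, the transition state is early in both paths.

The products come into view as well: the reaction energy in electronic energy between the separate, relaxed molecules of the two sides at ωB97M-V/def2-TZVP//B3LYP-D3(BJ)/def2-SVP in the gas phase on the meta path, -37.2 kcal/mol, and that on the para path, -37.8 kcal/mol, are about the same. A second pair of barriers stands beside these: the barrier in electronic energy above the separated molecules at B3LYP-D3(BJ)/def2-SVP in the gas phase on the meta path, 15.4 kcal/mol, is higher than that on the para path, 13.7 kcal/mol.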